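A: In `CN(C)[C@H]1[C@H](C=O)[C@@:4]2(C)[N:2]=[N:6][C@@H:1]1[N:3]=[N:9]2>>CN(C)[C@H]1[C@H](C=O)[C:4](C)=[N:2][N:6]=[CH:1]1.[N:3]#[N:9]`, C4 carries a methyl group and C1 a hydrogen. The ring carbon next to C1 holds a dimethylamino group, and the ring carbon next to C4 holds a formyl group.

B: How are C4 and C1 linked?

A: Through three bridges: N2 and N6, N9 and N3, and the two carbons bearing those groups. C4-N9 and N3-C1 break, and N3 with N9 leaves as dinitrogen. C4-N2 and C1-N6 each rise to a double bond, N3-N9 rises to a triple bond, and N6-N2 drops to a single bond. What remains is a six-membered ring. As drawn, from left to right, this step is a retro-Diels-Alder loss of dinitrogen from the bicyclic adduct of an azine and an alkene.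

B: How high is the saddle point, and does that height depend on the kind of energy quoted?

A: Barriers are counted from the reactant at its lowest located minimum; unless something else is named they are given in electronic energy, in the gas phase, at ωB97M-V/def2-TZVP//B3LYP-D3(BJ)/def2-SVP. On that footing the calculation gives a barrier of 13.7 kcal/mol above the reactant at its lowest located minimum, in electronic energy at ωB97M-V/def2-TZVP//B3LYP-D3(BJ)/def2-SVP in the gas phase.

B: What does zero-point energy do to that?

A: That kind of energy brings a barrier of 12.0 kcal/mol above the reactant at its lowest located minimum, in electronic energy with zero-point energy at ωB97M-V/def2-TZVP//B3LYP-D3(BJ)/def2-SVP in the gas phase.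

B: And enthalpy?

A: The enthalpy of activation is the difference in enthalpy between the transition state and the reactant. Here the step has a barrier of 12.2 kcal/mol above the reactant at its lowest located minimum, in enthalpy at ωB97M-V/def2-TZVP//B3LYP-D3(BJ)/def2-SVP in the gas phase.

B: Free energy?

A: The harmonic treatment yields a barrier of 11.8 kcal/mol above the reactant at its lowest located minimum, in free energy (harmonic, 1 atm) at ωB97M-V/def2-TZVP//B3LYP-D3(BJ)/def2-SVP in the gas phase.

B: What does that change come to on the geometry method alone?

A: Going from electronic energy to free energy (harmonic, 1 atm) at B3LYP-D3(BJ)/def2-SVP in the gas phase lowers the barrier, counted from the reactant at its lowest located minimum, by 1.9 kcal/mol.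

B: Does the treatment of low modes move the barrier?

A: With Grimme's treatment the step shows a barrier of 11.9 kcal/mol above the reactant at its lowest located minimum, in free energy (low modes after Grimme, 1 atm) at ωB97M-V/def2-TZVP//B3LYP-D3(BJ)/def2-SVP in the gas phase.

B: And the standard state?

A: For the other standard state, the harmonic route gives a barrier of 11.8 kcal/mol above the reactant at its lowest located minimum, in free energy (harmonic, 1 M) at ωB97M-V/def2-TZVP//B3LYP-D3(BJ)/def2-SVP in the gas phase. The Grimme route gives a barrier of 11.9 kcal/mol above the reactant at its lowest located minimum, in free energy (low modes after Grimme, 1 M) at ωB97M-V/def2-TZVP//B3LYP-D3(BJ)/def2-SVP in the gas phase.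

B: From where else can the count begin?

A: A count along the path itself starts at its own minimum, and there the calculation finds a barrier of 13.0 kcal/mol above the minimum at the reactant end of the path, in electronic energy at ωB97M-V/def2-TZVP//B3LYP-D3(BJ)/def2-SVP in the gas phase.

B: Where does the step lead?

A: The step has a -37.2 kcal/mol reaction energy between the minima at the two ends of the path, in electronic energy at ωB97M-V/def2-TZVP//B3LYP-D3(BJ)/def2-SVP in the gas phase. The path shows a -35.5 kcal/mol reaction energy between the minima at the two ends of the path, in electronic energy at B3LYP-D3(BJ)/def2-SVP in the gas phase.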